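`CC[N-:5]/[N+:2](C)=[N:1]/C.CO[C:7]#[CH:3]`

In the chain of three nitrogens, N5 carries an ethyl group and the formal negative charge. The central N2 carries a methyl group and the formal positive charge, and N1 carries a methyl group and a double bond to N2. On the alkyne, C7 carries a methoxy group and C3 a hydrogen, with a triple bond between them. The reaction as drawn is `CC[N-:5]/[N+:2](C)=[N:1]/C.CO[C:7]#[CH:3]>>CC[N:5]1[N:2](C)[N:1](C)[CH:3]=[C:7]1OC`.

The step drawn here, read from left to right, is a 1,3-dipolar cycloaddition of an azimine to an alkyne.

Which bonds change in the drawing? N1-C3 forms and N5-C7 forms, so two bonds form and a ring of five atoms closes. N1-N2 drops to a single bond, and C3-C7 goes from triple to double.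

What might one expect from these structures? The forecaster reasoned that the azimine was a high-energy dipole. The methoxy group should raise the frontier orbital of the alkyne, and the orbital match should be reasonable. The forecaster expected the transition state to lie low.

And the energy of the whole step? Converting the alkyne pi bond and the nitrogen-nitrogen pi bond into two new bonds should release much energy. The forecaster thought the starting dipole unstable because its charge separation sat on three adjacent nitrogens. Lone-pair repulsion along the nitrogen chain of the ring should take some energy back. The forecaster concluded that the net reaction would be strongly exothermic.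

How high is the climb? Barriers are counted from the separated molecules; unless something else is named they are given in electronic energy, in the gas phase, at ωB97M-V/def2-TZVP//B3LYP-D3(BJ)/def2-SVP. The calculation gives a barrier of 19.0 kcal/mol in electronic energy above the separated molecules at ωB97M-V/def2-TZVP//B3LYP-D3(BJ)/def2-SVP in the gas phase. The blind forecast of 12.0 kcal/mol for the barrier in electronic energy above the separated molecules at ωB97M-V/def2-TZVP//B3LYP-D3(BJ)/def2-SVP in the gas phase lies 7.0 kcal/mol under the calculated value.

What happens to that number when the kind of energy changes? Zero-point energy comes in with a barrier of 20.2 kcal/mol in electronic energy with zero-point energy above the separated molecules at ωB97M-V/def2-TZVP//B3LYP-D3(BJ)/def2-SVP in the gas phase. Enthalpy appears as a barrier of 19.7 kcal/mol in enthalpy above the separated molecules at ωB97M-V/def2-TZVP//B3LYP-D3(BJ)/def2-SVP in the gas phase.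

The free energy of activation is the gap in free energy between the transition state and the starting molecules, the quantity that enters a rate constant. The harmonic treatment yields a barrier of 32.8 kcal/mol in free energy (harmonic, 1 atm) above the separated molecules at ωB97M-V/def2-TZVP//B3LYP-D3(BJ)/def2-SVP in the gas phase. A change of standard state brings a barrier of 30.9 kcal/mol in free energy (harmonic, 1 M) above the separated molecules at ωB97M-V/def2-TZVP//B3LYP-D3(BJ)/def2-SVP in the gas phase. The treatment of the low modes brings a barrier of 33.3 kcal/mol in free energy (low modes after Grimme, 1 atm) above the separated molecules at ωB97M-V/def2-TZVP//B3LYP-D3(BJ)/def2-SVP in the gas phase. With both changes, the computed value is a barrier of 31.4 kcal/mol in free energy (low modes after Grimme, 1 M) above the separated molecules at ωB97M-V/def2-TZVP//B3LYP-D3(BJ)/def2-SVP in the gas phase.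

From where else can the count start? The complex of the two partners is a starting point of its own. Counted from there, the saddle point has a barrier of 23.2 kcal/mol in electronic energy above the complex of the two partners at ωB97M-V/def2-TZVP//B3LYP-D3(BJ)/def2-SVP in the gas phase. The same start in free energy shows a barrier of 24.5 kcal/mol in free energy (low modes after Grimme, 1 atm) above the complex of the two partners at ωB97M-V/def2-TZVP//B3LYP-D3(BJ)/def2-SVP in the gas phase.

Where does the step lead? The step has a reaction energy of -63.3 kcal/mol in electronic energy between the separate, relaxed molecules of the two sides at ωB97M-V/def2-TZVP//B3LYP-D3(BJ)/def2-SVP in the gas phase. The blind forecast of -62.0 kcal/mol for the reaction energy in electronic energy between the separate, relaxed molecules of the two sides at ωB97M-V/def2-TZVP//B3LYP-D3(BJ)/def2-SVP in the gas phase lies 1.3 kcal/mol over the calculated value and counts as a hit. The path has a reaction energy of -50.0 kcal/mol in electronic energy between the minima at the two ends of the path at ωB97M-V/def2-TZVP//B3LYP-D3(BJ)/def2-SVP in the gas phase. The path also has a reaction energy of -47.0 kcal/mol in electronic energy between the minima at the two ends of the path at B3LYP-D3(BJ)/def2-SVP in the gas phase.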